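Bonds to deal with in `c1cncc(-c2cccc[c:3]2[N+:5]#[C-:6])c1>>c1cncc(-c2cccc[c:3]2[C:6]#[N:5])c1`: C3-C6 forms, C3-N5 breaks. The step drawn here, read from left to right, is a rearrangement of an isocyanide to a nitrile. C3 is a carbon of the benzene ring, and in the reactant it holds the isocyano group through N5, with a formal plus charge on N5 and a formal minus charge on C6. In the product C3 holds C6, N5 is the terminal atom, and neither carries a formal charge. N5 and C6 stay joined by a triple bond on both sides as drawn, so the pair turns end for end on C3. The carbon next to C3 carries the pyridine ring, whose own bonds stay as they are.

The saddle point and the minima on both sides were optimised at B3LYP-D3(BJ)/def2-SVP in gas phase. Every other level in these notes is a single point on those geometries. Open questions for me: how high is the barrier, how much does the number differ from level to level, and what does each level give for the reaction energy?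

Unless something else is named, an energy here is an electronic energy at B3LYP-D3(BJ)/def2-SVP in the gas phase, and a barrier is counted from the reactant at its lowest located minimum. Start at the geometry's own level. The calculation has a barrier of 42.1 kcal/mol in electronic energy above the reactant at its lowest located minimum at B3LYP-D3(BJ)/def2-SVP in the gas phase for this step. For the two sides I note a -19.4 kcal/mol reaction energy in electronic energy between the separate, relaxed molecules of the two sides at B3LYP-D3(BJ)/def2-SVP in the gas phase.

Two further levels keep the basis set of the geometry's level. Take B3LYP/def2-SVP to begin with. How high is the barrier there? On those geometries the answer is a barrier of 41.6 kcal/mol in electronic energy above the reactant at its lowest located minimum at B3LYP/def2-SVP//B3LYP-D3(BJ)/def2-SVP in the gas phase. Beside it goes a -19.7 kcal/mol reaction energy in electronic energy between the separate, relaxed molecules of the two sides at B3LYP/def2-SVP//B3LYP-D3(BJ)/def2-SVP in the gas phase. Going from B3LYP-D3(BJ)/def2-SVP to B3LYP/def2-SVP//B3LYP-D3(BJ)/def2-SVP, in electronic energy in the gas phase, moves the barrier, counted from the reactant at its lowest located minimum, by 0.4 kcal/mol, which counts as about the same.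

Now ωB97X-D/def2-SVP, with the same two questions. For the barrier I write down a barrier of 42.0 kcal/mol in electronic energy above the reactant at its lowest located minimum at ωB97X-D/def2-SVP//B3LYP-D3(BJ)/def2-SVP in the gas phase. For the two sides there is a -19.0 kcal/mol reaction energy in electronic energy between the separate, relaxed molecules of the two sides at ωB97X-D/def2-SVP//B3LYP-D3(BJ)/def2-SVP in the gas phase. Going from B3LYP-D3(BJ)/def2-SVP to ωB97X-D/def2-SVP//B3LYP-D3(BJ)/def2-SVP, in electronic energy in the gas phase, moves the barrier, counted from the reactant at its lowest located minimum, by 0.1 kcal/mol, which counts as about the same.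

The remaining two levels change the basis set as well. Next is M06-2X/6-311+G(d,p). What does the saddle point come to here? On the same geometries the answer is a barrier of 37.4 kcal/mol in electronic energy above the reactant at its lowest located minimum at M06-2X/6-311+G(d,p)//B3LYP-D3(BJ)/def2-SVP in the gas phase. The two sides stand at a -19.9 kcal/mol reaction energy in electronic energy between the separate, relaxed molecules of the two sides at M06-2X/6-311+G(d,p)//B3LYP-D3(BJ)/def2-SVP in the gas phase. Going from B3LYP-D3(BJ)/def2-SVP to M06-2X/6-311+G(d,p)//B3LYP-D3(BJ)/def2-SVP, in electronic energy in the gas phase, lowers the barrier, counted from the reactant at its lowest located minimum, by 4.7 kcal/mol.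

One level remains, with the same two questions. Its entry for the barrier is a barrier of 37.9 kcal/mol in electronic energy above the reactant at its lowest located minimum at PBE0-D3(BJ)/def2-TZVP//B3LYP-D3(BJ)/def2-SVP in the gas phase. Its entry for the two sides is a -21.5 kcal/mol reaction energy in electronic energy between the separate, relaxed molecules of the two sides at PBE0-D3(BJ)/def2-TZVP//B3LYP-D3(BJ)/def2-SVP in the gas phase. Going from B3LYP-D3(BJ)/def2-SVP to PBE0-D3(BJ)/def2-TZVP//B3LYP-D3(BJ)/def2-SVP, in electronic energy in the gas phase, lowers the barrier, counted from the reactant at its lowest located minimum, by 4.1 kcal/mol.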